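Which bonds have to be made and broken in this step, `C[C:5]1(C)[CH:4]=[CH:1][C:9](c2cccc(Cl)c2)=[CH:6][S:7]1>>C[C:5](C)=[CH:4]/[CH:1]=[C:9](/c1cccc(Cl)c1)[CH:6]=[S:7]`, and what becomes of the ring?

Let us take the bonds by their labels, as that is the surest way to read the drawing. No two atoms that are unbonded in the reactant become joined here, and the one bond to break is S7-C5. As drawn, from left to right, this step is a six-electron ring opening of a 2H-thiopyran, in which the bond from sulfur to the saturated ring carbon breaks, to an open-chain thiocarbonyl compound with a cis middle double bond.

Now walk through the reactant with me. It is a six-membered ring of five carbons and one sulfur, and going round it you meet S7, C5, C4, C1, C9 and C6. C5 is the saturated ring carbon, and beyond its ring bonds it bears two methyl groups. The two ring double bonds are drawn at C4-C1 and C9-C6, with C1-C9 single between them, and S7-C6 is also drawn single. C4, C1 and C6 carry one hydrogen each. C9 carries a phenyl ring with a chlorine at its meta position. S7 has its two ring bonds and nothing else, and neither side of the reaction bears a formal charge.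

In the product the ring is gone, and an open chain runs from C5 to S7. C5-C4 rises to a double bond, C1-C9 rises to a double bond, and S7-C6 rises to a double bond, while C4-C1 and C9-C6 each drop to a single bond. C5 is now an alkene carbon with its two methyl groups, and S7 is a chain end bonded to C6 alone. C4 and C6 stand cis across C1-C9.

In this class one molecule passes through the saddle point; its barriers here are measured from the reactant at its lowest located minimum, at B3LYP-D3(BJ)/def2-SVP, on that level's own geometries and harmonic frequencies, the gas ideal at 1 atm, 298.15 K. A Gibbs free energy of activation adds to the electronic barrier the changes in zero-point energy, thermal enthalpy and, times minus the temperature, entropy. A correction of -1.8 kcal/mol leads from this step's barrier of 23.8 kcal/mol in electronic energy to 22.0 kcal/mol in free energy. One molecule keeps its translation and nearly all its rotation: the entropy term alone comes to -0.4 kcal/mol. The class is counted over 290 steps: their median correction is -1.6 kcal/mol, and four in five of them fall between -2.0 kcal/mol and -1.2 kcal/mol; the step told here lies inside that range. On a further step of the class take 1.6 kcal/mol off the electronic barrier and keep a margin of 0.4 kcal/mol: that held in at least four of five counted steps. On this step the rule predicts 22.2 kcal/mol, the calculation finds 22.0 kcal/mol, 0.2 kcal/mol away, inside the margin. With the geometries unchanged, a better level, ωB97M-V/def2-TZVP, gives this step an electronic barrier of 31.9 kcal/mol.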